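In `Br/[CH:4]=[CH:7]/COC/[CH:5]=[CH:3]/[CH:6]=[CH2:1]>>Br[C@@H:4]1[CH2:1][CH:6]=[CH:3][C@@H:5]2COC[C@H:7]21`, a bromine atom sits on C4, one of the four carbons joined by new bonds. C7, next to it, carries a methylene group that leads to the ether oxygen; C5 carries the other methylene group of that ether. C1 is a terminal methylene carbon.

The step drawn here, read from left to right, is an intramolecular Diels-Alder reaction.

What is the molecule on the left? `[CH2:1]=[CH:6]/[CH:3]=[CH:5]/COC/[CH:7]=[CH:4]/Br` is one open chain without a ring. Its diene spans C1, C6, C3 and C5, and the double bond between C4 and C7 is its other alkene.

What is the molecule on the right? `Br[C@@H]1CC=C[C@@H]2COC[C@@H]12` is a bicycle: a six-membered carbocycle fused to a five-membered ring that holds the oxygen.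

Which bonds are new? C1-C4 forms and C5-C7 forms, two new bonds. Which are gone? No atom leaves and no bond between two atoms is lost: C1-C6, C3-C5 and C4-C7 each drops to a single bond, and C6-C3 rises to a double bond.

What stands at the new bonds? C5-C7 is the bond shared by the two rings, and C4, with its bromine, stands next to C7 and is bonded to C1.

Electronic energies in the gas phase are used throughout; one set of geometries, optimised at B3LYP-D3(BJ)/def2-SVP, serves both levels; a reaction energy is the difference between the reactant and the product, each at its lowest located minimum.

From B3LYP-D3(BJ)/def2-SVP to ωB97M-V/def2-TZVP this step's reaction energy goes from -35.0 kcal/mol to -38.5 kcal/mol: a shift of -3.5 kcal/mol.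

Among the 360 steps counted for this class, the shift has a median of -3.7 kcal/mol, eight of ten from -4.9 kcal/mol to -2.0 kcal/mol; this step, one of those counted, lies inside that span.

For a further step in this class, take 3.7 kcal/mol off the value at B3LYP-D3(BJ)/def2-SVP, and the result estimates its reaction energy at ωB97M-V/def2-TZVP; the margin is 1.7 kcal/mol, as far as that span reaches from the median; the margin tells how well the one level can stand in for the other in this class, not how accurate either is.

Applied to this step, the rule turns -35.0 kcal/mol into -38.7 kcal/mol (less 3.7 kcal/mol); the value computed at ωB97M-V/def2-TZVP is -38.5 kcal/mol, a gap of 0.2 kcal/mol, inside the margin.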